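`C[SiH:3](C)[O:5]/[CH:4]=[CH:9]\[CH:6]=[N:7]\c1ccc(Cl)cc1`

Look at the reacting ends in the reaction as drawn, where Si3 carries two methyl groups and one hydrogen and N7 carries a para-chlorophenyl group: `C[SiH:3](C)[O:5]/[CH:4]=[CH:9]\[CH:6]=[N:7]\c1ccc(Cl)cc1>>C[SiH:3](C)[N:7](c1ccc(Cl)cc1)/[CH:6]=[CH:9]\[CH:4]=[O:5]`. The step drawn here, read from left to right, is a 1,5-shift of a silyl group from oxygen to nitrogen. What lies between those two ends in the reactant? Start at O5, which is bonded to Si3 and to C4. You then walk along three carbons, C4, C9 and C6, each bearing one hydrogen, and you arrive at N7. C4 and C9 share a double bond, C6-C9 is a single bond, and C6 and N7 share a second double bond, the imine of this molecule. Which bonds must change? At silicon, two of them: N7-Si3 forms and O5-Si3 breaks. And along the chain? C4-O5 rises to a double bond, C9-C4 drops to a single bond, C6-C9 rises to a double bond, and N7-C6 drops to a single bond. What do you find that is new in the product, `C[SiH:3](C)[N:7](/[CH:6]=[CH:9]\[CH:4]=[O:5])c1ccc(Cl)cc1`? O5 now bears C4 alone, as the oxygen of an aldehyde group, and N7 bears Si3, C6 and the para-chlorophenyl group, each by a single bond. Counted from the reactant at its lowest located minimum: electronic energies, gas phase, geometries from B3LYP-D3(BJ)/def2-SVP throughout. This step's barrier is 9.2 kcal/mol at B3LYP/def2-SVP and 7.4 kcal/mol at B3LYP-D3(BJ)/def2-SVP: it moves by -1.8 kcal/mol. Computed alike, 38 steps of its class show a median move of -1.7 kcal/mol; eight of ten of those steps lie between -4.1 kcal/mol and -1.0 kcal/mol: this step lies inside that span. The allowance, 2.4 kcal/mol, is larger than the class's median move, -1.7 kcal/mol: on a next step of this class computed alike expect the barrier at B3LYP-D3(BJ)/def2-SVP within 2.4 kcal/mol of the barrier at B3LYP/def2-SVP with the median added, as in eight of ten or more of these steps; on a single step the median may bring the sum nearer or take it further off. By themselves this step's two barriers differ by 1.8 kcal/mol; the sum with the median, 7.5 kcal/mol, is 0.1 kcal/mol off, within the allowance. This step belongs to the 38 steps counted.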